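The bonds to be made in `CC[C:6](=[C:1]=[O:8])[C:3](C)=[O:9].C[CH:2]=[O:4]>>CC[C:6]1=[C:3](C)[O:9][C@@H:2](C)[O:4][C:1]1=[O:8]` are O9-C2 and C1-O4. The step drawn here, read from left to right, is a [4+2] cycloaddition of an alpha-oxoketene with a carbonyl compound to a 1,3-dioxin-4-one.

What does each molecule bring? The ketene is `CC[C:6](=[C:1]=[O:8])[C:3](C)=[O:9]`. Its C6 carries an ethyl group and is doubly bonded to C1, and C1 is doubly bonded in turn to O8. C6 also carries C3, the carbonyl carbon of an acetyl group, which bears a methyl group and a double bond to O9. The second molecule is `C[CH:2]=[O:4]`, where C2 carries a methyl group and a hydrogen and is doubly bonded to O4.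

Which atoms join which? The ketene offers a chain of four atoms, O9, C3, C6 and C1, and the aldehyde offers its two carbonyl atoms. The chain end O9 bonds to the aldehyde carbon C2, and the chain end C1 bonds to the aldehyde oxygen O4.

What becomes of the bonds already present? As drawn, none of them breaks outright, and the changes are changes of order. O9-C3 drops to a single bond, C6-C1 drops to a single bond, and C2-O4 drops to a single bond. C3-C6 rises to a double bond. C1-O8 is drawn as a double bond on both sides.

What is new in the product? `CC[C:6]1=[C:3](C)[O:9][C@@H:2](C)[O:4][C:1]1=[O:8]` has a six-membered ring of O9, C2, O4, C1, C6 and C3. C2 now bears two ring oxygens beside its methyl group and its hydrogen, and it is drawn as a stereocentre of one configuration. C1 now bears a ring oxygen as well as its carbonyl oxygen.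

Both barriers count from the separated molecules, at B3LYP-D3(BJ)/def2-SVP in the gas phase, with geometries and harmonic frequencies of that level; in this class two molecules meet at the saddle point. The energy that vibrations keep at absolute zero, the zero-point energy, differs between starting point and saddle point: that difference is added. A correction of +1.9 kcal/mol leads from 2.1 kcal/mol in electronic energy to 4.0 kcal/mol with zero-point energy. 66 reactions counted for the class: a median correction of +1.8 kcal/mol, four in five between +1.4 kcal/mol and +2.2 kcal/mol. What to try on a further reaction of the class: add 1.8 kcal/mol, allow a margin of 0.4 kcal/mol; at least four cases in five stayed inside that. This reaction's own sum, 3.9 kcal/mol, misses the computed 4.0 kcal/mol by 0.1 kcal/mol: inside the margin.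

How often such an estimate holds was counted on some computed cases of the class; for further cases it may hold less often.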